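Start with what sits on and next to the reacting atoms, straight from the drawing: `Fc1c(F)c(F)c([C:8]#[N+:9][S-:2])c(F)c1F.CS[CH:5]=[CH2:1]>>CS[C@@H:5]1[C:8](c2c(F)c(F)c(F)c(F)c2F)=[N:9][S:2][CH2:1]1`. The step drawn here, read from left to right, is a 1,3-dipolar cycloaddition of a nitrile sulfide to an alkene.

Take the dipole partner, `Fc1c(F)c(F)c([C:8]#[N+:9][S-:2])c(F)c1F`, to begin with. C8 has no hydrogen and carries a pentafluorophenyl ring, with fluorine on all five ring carbons other than the one bonded to C8. C8 is triply bonded to N9, which has a formal plus charge. N9 is singly bonded to S2, the terminal atom, which has a formal minus charge and nothing else attached.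

The other molecule, `[CH2:1]=[CH:5]SC`, is methyl vinyl sulfide. C5 and C1 are the two carbons of its double bond. C5 bears one hydrogen and a methylthio group, attached through that group's sulfur. This sulfur is a different atom from S2, and none of its bonds change in this step. C1 is a methylene end with two hydrogens.

Two bonds form: C8-C5 and S2-C1. Each end of the three-atom chain takes one alkene carbon, C8 the carbon with the methylthio group and S2 the methylene end. C8-N9 drops to a double bond and C5-C1 drops to a single bond. No bond breaks outright.

New in `CS[C@H:5]1[CH2:1][S:2][N:9]=[C:8]1c1c(F)c(F)c(F)c(F)c1F` is a five-membered ring of one sulfur, one nitrogen and three carbons, with both formal charges gone. C8 now bears the aryl ring and the ring double bond, and C5 is a stereocentre, drawn as one configuration, with its hydrogen and methylthio group.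

Electronic energies in the gas phase, barriers from the separated molecules; both levels on geometries from B3LYP-D3(BJ)/def2-SVP. Between B3LYP/def2-SVP and B3LYP-D3(BJ)/def2-SVP this step's barrier moves by -11.7 kcal/mol: from 16.0 kcal/mol to 4.3 kcal/mol. The 462 steps of its class computed alike show -9.6 kcal/mol in the median for that change, eight of ten between -11.5 kcal/mol and -7.5 kcal/mol: this step lies under the lower end of that span. In eight of ten or more of these steps the class's median, added to the barrier at B3LYP/def2-SVP, gave the barrier at B3LYP-D3(BJ)/def2-SVP to within 2.1 kcal/mol: on a next step of the class computed alike allow for that much. For this step too the sum came within the allowance: 6.4 kcal/mol, 2.1 kcal/mol from its barrier at B3LYP-D3(BJ)/def2-SVP; that allowance is the span's longer side: a step can lie beyond the nearer end of the span and within the allowance; with nothing added the two barriers lie 11.7 kcal/mol apart; this step is itself among the 462 steps counted.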